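Read the labels in `[cH:8]1[cH:2][n:4][n:11][cH:7][n:10]1.C[C:3]([N+](=O)[O-])=[CH2:5]>>C[C@@:3]1([N+](=O)[O-])[C@H:7]2[N:11]=[N:4][C@H:2]([CH:8]=[N:10]2)[CH2:5]1` and tell me: which bonds have to be made, and which have to break?

The step drawn here, read from left to right, is a Diels-Alder reaction of an azine with an alkene.

You make two new bonds: C2-C5 forms, and C7-C3 forms as well. And what has to break? Nothing breaks outright. Every pair of atoms joined on the left stays joined on the right, and all the remaining changes are changes of bond order.

Now look at each molecule in turn. The azine is `[cH:8]1[cH:2][n:4][n:11][cH:7][n:10]1`, a six-membered ring of three carbons and three nitrogens. Read it round as C8, C2, N4, N11, C7, N10. Each of the three ring carbons bears one hydrogen and no other group. N4 and N11 are neighbours, while N10 stands between C7 and C8.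

The alkene is `[CH2:5]=[C:3](C)[N+](=O)[O-]`. Its C5 is a methylene end with two hydrogens. Its C3 carries two groups, a methyl group and a nitro group, and the nitro nitrogen is attached directly to C3. That nitrogen has a formal plus charge, and one of its oxygens has a formal minus charge.

Where do the new bonds land? C2 has N4 and C8 as its ring neighbours, and it takes the methylene end, C5. C7 has N11 and N10 as its ring neighbours, and it takes C3, the carbon with the methyl and nitro groups.

What becomes of the other bonds? N4-N11 rises to a double bond. C8-N10 rises to a double bond. C2-N4 drops to a single bond. N11-C7 drops to a single bond. C8-C2 drops to a single bond. C7-N10 drops to a single bond. In the alkene, C5-C3 drops to a single bond.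

And what do you hold at the end? You hold `C[C@:3]1([N+](=O)[O-])[CH2:5][C@H:2]2[CH:8]=[N:10][C@@H:7]1[N:11]=[N:4]2`, a bicyclic cage with C2 and C7 as its bridgeheads. Three bridges of two atoms each span them: N4 and N11, joined by a nitrogen-nitrogen double bond; C8 and N10, joined by a carbon-nitrogen double bond; and C5 and C3, joined by a single bond. C3 now has four neighbours, none of them hydrogen: C5, C7, the methyl carbon and the nitro nitrogen. C5 keeps its two hydrogens, and C2, C7 and C8 keep one each.

A bond's progress is the share made of its change in Wiberg bond order from end to end of the path; the energies, electronic, in the gas phase, at B3LYP-D3(BJ)/def2-SVP, count from the complex of the two partners.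

This step's barrier is 24.3 kcal/mol and its reaction energy -6.0 kcal/mol.

The saddle point in numbers: C2-C5 2.04 Å (bond order 0.46) and C7-C3 2.23 Å (bond order 0.33).

42%: so far, on the mean, the two forming bonds have come at the saddle point; over 210 steps of the class, computed alike, the median is 42%, and the middle eight tenths run from 39% to 44%: this step lies inside that span.

Halved at the median of their reaction energies, -7.0 kcal/mol, these steps show a median of 41% at the saddle points of the more downhill half and of 43% in the other half: in this class the bonds have come less far at the saddle points of the more downhill steps; this step is of the less downhill half.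

Its class beside two others computed alike, in the order of their median reaction energies; each gives that median and the median of how far the bonds have come at the saddle points: a 1,3-dipolar cycloaddition of an azomethine ylide to an alkyne, 123 steps: -67.2 kcal/mol, 21%; a [3,3]-sigmatropic rearrangement of an allylic imidate to an amide (the Overman type), 90 steps: -19.1 kcal/mol, 45%; this step's class, 210 steps: -7.0 kcal/mol, 42%.

On a next step of this step's class allow for 3 points to either side of the class's median: eight of ten or more of its steps lie within that; less far the more downhill that next step is. With the geometries unchanged, a better level, ωB97M-V/def2-TZVP, gives this step a reaction energy of -12.2 kcal/mol. At ωB97M-V/def2-TZVP the median reaction energy for this step's class would be about -13 kcal/mol in place of -7.0 kcal/mol.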